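Which bonds have to be made and broken in `C[C@@:4]1(c2ccc(Cl)cc2)[CH:2]=[CH:8][CH2:5][S:1]1(=O)=O>>C/[C:4](c1ccc(Cl)cc1)=[CH:2]/[CH:8]=[CH2:5].O=[S:1]=O`? C4-S1 breaks, and C5-S1 breaks. C4-C2 rises to a double bond, C8-C5 rises to a double bond, and C2-C8 drops to a single bond. Every carbon-carbon link in the products already stands in the reactant, so the step opens a ring and moves double bonds along a chain of four carbons.

What does the reactant look like as drawn? `C[C@@:4]1(c2ccc(Cl)cc2)[CH:2]=[CH:8][CH2:5][S:1]1(=O)=O` is a ring of five atoms, running S1, C4, C2, C8, C5 and back to S1. S1 carries two doubly bonded oxygens and is bonded to both C4 and C5. C2 and C8 share the one double bond of the ring, and each bears one hydrogen.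

Are the two carbons on sulfur alike? They are unlike. C5 is a methylene carbon with two hydrogens. C4 bears no hydrogen; it carries a methyl group and a chlorophenyl group as well as its two ring bonds. With four different groups on it, C4 is a stereocentre as drawn.

What comes out? One molecule goes in and two come out. S1 leaves with both of its oxygens as `O=S=O`. The four ring carbons stay joined as the diene `[CH2:5]=[CH:8]/[CH:2]=[C:4](/C)c1ccc(Cl)cc1`, in which C5 is the methylene end of the chain. C4 now has three neighbours and is a stereocentre no longer. The methyl group and the chlorophenyl group stay on C4 throughout.

How high is the saddle point between `C[C@@]1(c2ccc(Cl)cc2)C=CCS1(=O)=O` and these two products?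

Energies are electronic, at B3LYP-D3(BJ)/def2-SVP; the barrier is counted from the minimum at the reactant end of the path; each number in a solvent rests on single points at the gas-phase geometries and is set against the gas phase; 0.5 kcal/mol or less counts as about the same. The calculation finds a barrier of 17.5 kcal/mol in the gas phase for this step.

In acetonitrile the conductor-like model raises the barrier by 1.1 kcal/mol and SMD raises it by 1.2 kcal/mol. In toluene the conductor-like model raises the barrier by 0.6 kcal/mol and SMD raises it by 0.4 kcal/mol: the second counts as about the same as in the gas phase. Between the two solvents in the conductor-like model the barrier differs by 0.5 kcal/mol, which counts as about the same.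

Charges are IAO charges. The labelled atoms are S1 and the four ring carbons C4, C2, C8 and C5: at them C4-S1 and C5-S1 break, C4-C2 and C8-C5 rise to double bonds, and C2-C8 drops to a single bond. At the transition state the labelled atoms bear 0.58 e less charge, signs aside, than at the reactant end of the path. Of every 100 steps computed alike whose labelled atoms bear over 0.10 e less charge, signs aside, at the transition state, acetonitrile in the conductor-like model lowers the barrier in 31, leaves it about the same in 35 and raises it in 34: this step is one of the 34 with the higher barrier; in SMD acetonitrile raises this step's barrier. With the geometries unchanged, a better level, ωB97M-V/def2-TZVP, gives this step a gas-phase barrier of 31.6 kcal/mol.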